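Begin at the reactant end of the path, before any bond has started to change. At that end you have two molecules, and nothing joins them yet. Here is the step as drawn: `CS[CH:9]=[C:1]=O.C1CO[CH:2]=[CH:5]C1>>CS[C@@H:9]1[C:1](=O)[C@H:5]2CCCO[C@@H:2]12`. The step drawn here, read from left to right, is a [2+2] cycloaddition of a ketene with an alkene to a cyclobutanone.

Look at the ketene, `CS[CH:9]=[C:1]=O`. Its central carbon, C1, has a double bond to oxygen and a double bond to C9, and it carries no hydrogen. And what sits on C9? One hydrogen and a methylthio group, attached through its sulfur, so the sulfur stands directly on a reacting atom.

Now the alkene, `C1CO[CH:2]=[CH:5]C1`. It is a six-membered ring of five carbons and one oxygen, and its one double bond joins C2 to C5. What does each of these two atoms carry? C2 has one hydrogen and is bonded directly to the ring oxygen. C5 has one hydrogen and is bonded to a methylene group of the ring. The other two ring methylene groups stand further round, between that one and the oxygen.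

Which bonds have to change? Two bonds form: C9-C2 is a new bond, and C1-C5 is a new bond. Nothing is marked as breaking. C9-C1 drops to a single bond, and C5-C2 drops to a single bond. Notice how the ends pair up: the sulfur-bearing carbon C9 meets the oxygen-bearing carbon C2, and the carbonyl carbon C1 meets C5.

What do you get? The product, `CS[C@@H:9]1[C:1](=O)[C@H:5]2CCCO[C@@H:2]12`, has a four-membered ring of C9, C1, C5 and C2. C1 still has its oxygen as a carbonyl group, so this ring is a cyclobutanone. The methylthio group stays on C9, and the ring oxygen stays on C2. C2 and C5 belong to both rings, so the four-membered ring is fused to the six-membered one, and C9, C5 and C2 are each drawn with a defined configuration.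

So you know both ends of the path. How far have the two new bonds come at the saddle point between them?

A bond's progress is the share made of its change in Wiberg bond order from end to end of the path; the energies, electronic, in the gas phase, at B3LYP-D3(BJ)/def2-SVP, count from the complex of the two partners. This step's barrier is 17.5 kcal/mol and its reaction energy -15.1 kcal/mol. The saddle point has C9-C2 at 2.87 Å (bond order 0.11) and C1-C5 at 1.82 Å (bond order 0.55). There the two forming bonds have come 35% of their way on the mean; in its class, 53 steps computed alike, the median is 41% and eight of ten lie between 26% and 49%: this step lies inside that span. Up to a reaction energy of -28.4 kcal/mol, their median, these steps make up the more downhill half, with saddle points at a median of 30%; the other half at 47%: in this class the bonds have come less far at the saddle points of the more downhill steps; this step is of the less downhill half. Three classes, computed alike and ordered by their median reaction energies, each with that median and, behind it, the median of how far the bonds have come at its saddle points: a 1,3-dipolar cycloaddition of a diazo compound to an alkyne, 233 steps: -44.0 kcal/mol, 27%; this step's class, 53 steps: -28.4 kcal/mol, 41%; a [1,7]-sigmatropic hydrogen shift, 67 steps: -3.7 kcal/mol, 49%. Of every 100 steps of this step's class 0 have the bond in C9-C2's place further along at the saddle point, 100 the one in C1-C5's place, and in 0 the two are level or no call can be made; in this step C1-C5 is the further along. Eight of ten or more of the steps of this step's class keep within 15 points of its median; allow for as much on a next step of the class; less far the more downhill that next step is.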